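The question asks how high the barrier of this step is, and how that number moves with the kind of energy and with the starting point of the count.

In the reaction `CCOC(=O)[C@@H]1[C@@H](C)[C@@H:9]2[CH:8]=[N:7][C@H:1]1[N:6]=[N:5]2>>CCOC(=O)[C@@H]1[C@@H](C)[CH:9]=[CH:8][N:7]=[CH:1]1.[N:5]#[N:6]`, the ester group sits on the ring carbon next to C1 and the methyl group on the ring carbon next to C9. C1 and C9 are linked through N6 and N5 on one side and through N7 and C8 on another. The third link runs through the two substituted carbons. The bonds C9-N5 and N6-C1 break, and the atoms N5 and N6 leave as dinitrogen. C9-C8 rises to a double bond, C1-N7 rises to a double bond, and N7-C8 drops to a single bond.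

The step drawn here, read from left to right, is a retro-Diels-Alder loss of dinitrogen from the bridged adduct of an azine and an alkene or allene.

From the structures one would expect an easy loss of the bridge. The forecaster reasoned that the azo bridge would need only one more bond order to reach a triple bond. It thought that C1 and C9 would each gain a new pi bond to a neighbouring atom. The forecaster assumed that the ester and methyl groups would have little say in the barrier. The forecaster argued that the reaction energy should be strongly negative because a triple bond would form in a free diatomic and an extra particle would be liberated, though the second reason is mistaken, as an extra particle is a gain in entropy, which does not enter the electronic energy.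

The level is ωB97M-V/def2-TZVP//B3LYP-D3(BJ)/def2-SVP in the gas phase, the energies are given in electronic energy and a barrier is counted from the reactant at its lowest located minimum, unless something else is named.

For the saddle point, the calculation finds a barrier of 11.8 kcal/mol in electronic energy above the reactant at its lowest located minimum at ωB97M-V/def2-TZVP//B3LYP-D3(BJ)/def2-SVP in the gas phase.

The blind forecast of 20.0 kcal/mol for the barrier in electronic energy above the reactant at its lowest located minimum at ωB97M-V/def2-TZVP//B3LYP-D3(BJ)/def2-SVP in the gas phase turned out 8.2 kcal/mol too high.

Zero-point energy comes next, with a barrier of 9.9 kcal/mol in electronic energy with zero-point energy above the reactant at its lowest located minimum at ωB97M-V/def2-TZVP//B3LYP-D3(BJ)/def2-SVP in the gas phase. Enthalpy then brings a barrier of 10.1 kcal/mol in enthalpy above the reactant at its lowest located minimum at ωB97M-V/def2-TZVP//B3LYP-D3(BJ)/def2-SVP in the gas phase. The step in free energy has a barrier of 9.6 kcal/mol in free energy (harmonic, 1 atm) above the reactant at its lowest located minimum at ωB97M-V/def2-TZVP//B3LYP-D3(BJ)/def2-SVP in the gas phase.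

The treatment of low modes after Grimme places each vibration's entropy between that of a harmonic oscillator and that of a free rotor, closer to the rotor the softer the vibration, while zero-point energy and enthalpy stay harmonic.

With that treatment the step has a barrier of 9.6 kcal/mol in free energy (low modes after Grimme, 1 atm) above the reactant at its lowest located minimum at ωB97M-V/def2-TZVP//B3LYP-D3(BJ)/def2-SVP in the gas phase. The other standard state brings a barrier of 9.6 kcal/mol in free energy (harmonic, 1 M) above the reactant at its lowest located minimum at ωB97M-V/def2-TZVP//B3LYP-D3(BJ)/def2-SVP in the gas phase and a barrier of 9.6 kcal/mol in free energy (low modes after Grimme, 1 M) above the reactant at its lowest located minimum at ωB97M-V/def2-TZVP//B3LYP-D3(BJ)/def2-SVP in the gas phase.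

The count can also start elsewhere. From the end of the path itself, the step shows a barrier of 11.9 kcal/mol in electronic energy above the minimum at the reactant end of the path at ωB97M-V/def2-TZVP//B3LYP-D3(BJ)/def2-SVP in the gas phase.

Where does the step lead? The calculation reports a reaction energy of -32.8 kcal/mol in electronic energy between the separate, relaxed molecules of the two sides at ωB97M-V/def2-TZVP//B3LYP-D3(BJ)/def2-SVP in the gas phase.

The blind forecast of -60.0 kcal/mol for the reaction energy in electronic energy between the separate, relaxed molecules of the two sides at ωB97M-V/def2-TZVP//B3LYP-D3(BJ)/def2-SVP in the gas phase turned out 27.2 kcal/mol too low.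

The path has a reaction energy of -34.2 kcal/mol in electronic energy between the minima at the two ends of the path at ωB97M-V/def2-TZVP//B3LYP-D3(BJ)/def2-SVP in the gas phase.

It also shows a reaction energy of -31.8 kcal/mol in electronic energy between the minima at the two ends of the path at B3LYP-D3(BJ)/def2-SVP in the gas phase.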